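Which bonds have to be made and broken between the labelled atoms in `C[C:6]#[N+:7][N-:1]/[C:2](C)=[N:4]/c1cccc(Cl)c1>>C[c:6]1[n:7][n:1][c:2](C)[n:4]1-c1cccc(Cl)c1`, and what sits at those atoms?

The step drawn here, read from left to right, is a ring closure of an N-imidoyl nitrile imine to a 4H-1,2,4-triazole.

The one bond to be made is C6-N4, and the drawing marks none as broken. C6-N7, a triple bond in the reactant, becomes a double bond in a Kekulé form of the product. In that same form, N1-C2 rises to a double bond and C2-N4 drops to a single bond. The reactant `C[C:6]#[N+:7][N-:1]/[C:2](C)=[N:4]/c1cccc(Cl)c1` is an open chain. C6 stands at one end of it, carrying a methyl group, and its triple bond runs to N7, which bears the positive formal charge. N1, bonded to N7, bears the negative formal charge and is joined to C2. C2 carries the second methyl group, and its double bond runs to N4. N4 carries a phenyl ring with chlorine meta to the point of attachment. The product `C[c:6]1[n:7][n:1][c:2](C)[n:4]1-c1cccc(Cl)c1` is a ring of C6, N7, N1, C2 and N4 with no formal charge on any atom.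

The zero of every barrier is the reactant at its lowest located minimum; all barriers rest on electronic energies from B3LYP-D3(BJ)/def2-SVP; the structures are the gas-phase ones throughout, and a solvent model is laid on them in single-point calculations. For this step the calculation gives a barrier of 5.3 kcal/mol in the gas phase and of 5.8 kcal/mol in a conductor-like polarizable continuum model of toluene; the shift with the change of medium is +0.5 kcal/mol. Looking at all 44 counted steps of this class, a median shift of +0.5 kcal/mol is found, and a span of +0.2 kcal/mol to +0.8 kcal/mol for eight of ten; this step, itself counted, lies within that span. If a further step of this class is in question, the class's rule gives that step's barrier in the conductor-like model of toluene as the one in the gas phase plus 0.5 kcal/mol, the margin being 0.3 kcal/mol, the farthest that the span runs from its median; that margin is on the change of medium alone; with 0.3 kcal/mol of margin on 0.5 kcal/mol, eight cases of ten share the sign of the shift, while its size runs from +0.2 kcal/mol to +0.8 kcal/mol. Put to this step, the rule gives 5.3 kcal/mol plus 0.5 kcal/mol, or 5.8 kcal/mol: to the tenth the barrier computed in the conductor-like model of toluene; had nothing been added, 0.5 kcal/mol would lie between the two.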